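Start with the ring of atoms in which the bonds change, and to find it, read the reaction as drawn: `CC(C)[N:1]=[N+:2]=[N-:4].COC[C:5]#[N:3]>>COC[c:5]1[n:1](C(C)C)[n:2][n:4][n:3]1`. As drawn, from left to right, this step is a 1,3-dipolar cycloaddition of an organic azide to a cyano group.

Which atoms belong to that ring? Walk along the azide. N1 carries the isopropyl group and stands at one end of the chain, N2 holds the middle with a formal positive charge, and N4 closes the chain with a formal negative charge. Now look at the other molecule. C5 carries the methoxymethyl group, and a triple bond joins it to N3. Two new bonds must appear, N1-C5 and N4-N3. At the saddle point, then, the reacting atoms N1, N2, N4, N3 and C5 form a ring of five atoms.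

The saddle point and the minima on both sides were optimised at B3LYP-D3(BJ)/def2-SVP, and every other level you meet today is a single point on those structures. So what is open? How high is the barrier at each level, and how far apart do the numbers lie? And what reaction energy does each level give?

Unless something else is named, barriers are counted from the separated molecules and given in electronic energy, in the gas phase, at B3LYP-D3(BJ)/def2-SVP. Your starting value is a barrier that comes to 16.1 kcal/mol in electronic energy above the separated molecules at B3LYP-D3(BJ)/def2-SVP in the gas phase. The opening single point yields a barrier that comes to 22.6 kcal/mol in electronic energy above the separated molecules at B3LYP/6-31G(d)//B3LYP-D3(BJ)/def2-SVP in the gas phase. Stay with that basis set for the next one, and you read a barrier that comes to 16.0 kcal/mol in electronic energy above the separated molecules at B3LYP-D3(BJ)/6-31G(d)//B3LYP-D3(BJ)/def2-SVP in the gas phase. Then the functional and the basis set both change, and you get a barrier that comes to 25.5 kcal/mol in electronic energy above the separated molecules at M06-2X/def2-TZVP//B3LYP-D3(BJ)/def2-SVP in the gas phase. The closing single point brings a barrier that comes to 22.1 kcal/mol in electronic energy above the separated molecules at ωB97X-D/6-311+G(d,p)//B3LYP-D3(BJ)/def2-SVP in the gas phase.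

Now to the other end of the path. What about the reaction energy? The geometry's own level gives a reaction energy of -36.2 kcal/mol in electronic energy between the separate, relaxed molecules of the two sides at B3LYP-D3(BJ)/def2-SVP in the gas phase. Take the levels in the order you just heard. The opening single point yields a reaction energy of -29.9 kcal/mol in electronic energy between the separate, relaxed molecules of the two sides at B3LYP/6-31G(d)//B3LYP-D3(BJ)/def2-SVP in the gas phase. Its partner on that basis set has a reaction energy of -36.7 kcal/mol in electronic energy between the separate, relaxed molecules of the two sides at B3LYP-D3(BJ)/6-31G(d)//B3LYP-D3(BJ)/def2-SVP in the gas phase. The third single point comes to a reaction energy of -33.4 kcal/mol in electronic energy between the separate, relaxed molecules of the two sides at M06-2X/def2-TZVP//B3LYP-D3(BJ)/def2-SVP in the gas phase. The fourth gives a reaction energy of -37.4 kcal/mol in electronic energy between the separate, relaxed molecules of the two sides at ωB97X-D/6-311+G(d,p)//B3LYP-D3(BJ)/def2-SVP in the gas phase.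

What separates each barrier from the starting value? Go through the levels once again, in that order. Here is the opening one: going from B3LYP-D3(BJ)/def2-SVP to B3LYP/6-31G(d)//B3LYP-D3(BJ)/def2-SVP, in electronic energy in the gas phase, raises the barrier, counted from the separated molecules, by 6.5 kcal/mol. Now its partner on that basis set: going from B3LYP-D3(BJ)/def2-SVP to B3LYP-D3(BJ)/6-31G(d)//B3LYP-D3(BJ)/def2-SVP, in electronic energy in the gas phase, moves the barrier, counted from the separated molecules, by 0.1 kcal/mol: the two values count as about the same. For the third, going from B3LYP-D3(BJ)/def2-SVP to M06-2X/def2-TZVP//B3LYP-D3(BJ)/def2-SVP, in electronic energy in the gas phase, raises the barrier, counted from the separated molecules, by 9.4 kcal/mol. And for the fourth, going from B3LYP-D3(BJ)/def2-SVP to ωB97X-D/6-311+G(d,p)//B3LYP-D3(BJ)/def2-SVP, in electronic energy in the gas phase, raises the barrier, counted from the separated molecules, by 6.0 kcal/mol.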